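Bonds to make and break in `[CH:9](=[CH2:6])COc1[c:8]c(c(/C=C2\SC(=O)N(C)C2=O)cc1CC=C)OC>>c12c(cc(/C=C3/C(N(C(=O)S3)C)=O)c([c:8]1[CH2:6][CH:9]CO2)OC)CC=C`: C6-C8 has to form, and no bond as drawn has to break outright. C6-C9 becomes single, and the radical centre is C8 in the reactant and C9 in the product. The drawing shows a six-membered ring closure by an aryl radical onto an allyl group.

What sits on or next to the reacting atoms? C8 is the aromatic carbon between the carbon carrying the methoxy group and the carbon carrying the ether oxygen. C9 is the inner alkene carbon of the allyl group on that oxygen, and C6 is its terminal methylene. Elsewhere on the benzene ring stand a second allyl group and an alkene link to a five-membered ring holding sulfur; neither of these changes in the drawing.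

How close are C6 and C8 in the transition state? How much has C6-C9 stretched there? How large is the barrier, and where does the step end?

To compare against, the alkene carries a C6-C9 length of 1.32 Å in the path's first minimum. Those two bonds come out as C6-C8 at 2.26 Å at the saddle and C6-C9 at 1.35 Å in the transition structure. In the closed ring the calculation gives C6-C8 measuring 1.51 Å at the product end and C6-C9 at 1.48 Å at the product end.

For the energies, barriers start from the reactant-side minimum, in gas-phase electronic energy. The energies and coordinates rest on a neural network potential, OrbMol v2. The computation yields a barrier of 9.1 kcal/mol. Computed for the whole step, the balance is a -35.4 kcal/mol reaction energy from one end of the path to the other. The path began from a single initial conformer. The potential was trained to match ωB97M-V/def2-TZVPD.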